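`[CH:8]#[N+:3][O-:5].C[C:1](C)=[N:9]C(F)(F)F`

What stays the same in both reactions is the partner `C[C:1](C)=[N:9]C(F)(F)F`, in which C1 bears two methyl groups and a double bond to N9, and N9 bears a trifluoromethyl group. Also the same is the chain C8, N3, O5 of the other partner, with a formal positive charge on N3 and a formal negative charge on O5. That partner is `C#[N+][O-]` in the hydrogen member and `[O-][N+]#CC(F)(F)F` in the trifluoromethyl member. The drawn reaction of the hydrogen member is `[CH:8]#[N+:3][O-:5].C[C:1](C)=[N:9]C(F)(F)F>>C[C:1]1(C)[O:5][N:3]=[CH:8][N:9]1C(F)(F)F`. In each member C8-N9 and O5-C1 form, and C1, O5, N3, C8 and N9 close into a five-membered ring. The one change is the group on C8: hydrogen in one member, trifluoromethyl in the other. This group stands directly on an atom that receives a new bond, while N3 separates C8 from O5. What does this substitution do to the barrier? Does it show at C8-N9, the bond on the substituted atom, at O5-C1, at the opposite end of the chain, or at both?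

As a convention, energies are given in electronic energy at ωB97M-V/def2-TZVP//B3LYP-D3(BJ)/def2-SVP in the gas phase, unless something else is named, and a barrier is counted from the separated molecules. In the calculation, going from the hydrogen member to the trifluoromethyl member lowers the barrier in electronic energy above the separated molecules at ωB97M-V/def2-TZVP//B3LYP-D3(BJ)/def2-SVP in the gas phase by 1.7 kcal/mol, from 12.8 kcal/mol to 11.1 kcal/mol. Beside this stands a second pair of barriers: the barrier in electronic energy above the separated molecules at B3LYP-D3(BJ)/def2-SVP in the gas phase for the trifluoromethyl member, 6.4 kcal/mol, is lower than that for the hydrogen member, 8.8 kcal/mol.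

Next come the transition states, where the reacting atoms form a ring of five. For the description of these structures, by bond order is meant the Wiberg bond order in the IAO basis, at B3LYP-D3(BJ)/def2-SVP. Along the path, the transition state is early in both members. The bond on the substituted atom is the one to inspect now. The optimised structures have C8-N9 measuring 2.05 Å at the transition state of the hydrogen member and C8-N9 measuring 2.02 Å at the transition state of the trifluoromethyl member. The question then moves across the ring to the oxygen end, where O5 meets C1. O5-C1 at the transition state of the trifluoromethyl member, 2.47 Å, is longer than that bond at the transition state of the hydrogen member, 2.32 Å. How far, in bond order, have the two forming bonds come? The mean share of their change in bond order that the two forming bonds have made at the transition state of the hydrogen member, 26%, and that at the transition state of the trifluoromethyl member, 24%, are about the same. How evenly do they change within each structure? The synchronicity at the transition state of the hydrogen member, 0.84, is larger than that at the transition state of the trifluoromethyl member, 0.70.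

Where does the step end? The products are `C[C:1]1(C)[O:5][N:3]=[CH:8][N:9]1C(F)(F)F` and `C[C:1]1(C)[O:5][N:3]=[C:8](C(F)(F)F)[N:9]1C(F)(F)F`, each with a double bond between N3 and C8. For the two sides of the step, the reaction energy in electronic energy between the separate, relaxed molecules of the two sides at ωB97M-V/def2-TZVP//B3LYP-D3(BJ)/def2-SVP in the gas phase for the hydrogen member, -43.8 kcal/mol, is higher than that for the trifluoromethyl member, -45.7 kcal/mol.

Does the barrier go along with the O5-C1 distance at the transition state?

In this pair the lower barrier in electronic energy above the separated molecules at ωB97M-V/def2-TZVP//B3LYP-D3(BJ)/def2-SVP in the gas phase goes with the longer O5-C1 distance at the transition state.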